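Four atoms make up the ring in which the bonds change in `C[C:7](N)([CH:2]=O)[CH2:4][OH:3]>>C[C:7](N)([OH:3])[CH2:4][CH:2]=O`: C7, C2, C4 and O3. Take nothing on trust and read the drawing atom by atom. In the reactant, C7 carries a methyl group, an amino group and the formyl carbon C2, and its methylene neighbour C4 carries the hydroxyl oxygen O3. In the product, O3 stands on C7 and the formyl carbon C2 stands on C4. The reaction is thus an exchange of places: C2 goes from C7 to C4, and O3 goes from C4 to C7. So C7-C2 breaks, C4-O3 breaks, C4-C2 forms and C7-O3 forms. Every atom of the ring gives up one partner and takes on another, while the methyl and amino groups stay on C7 and the formyl oxygen stays on C2.

Two conventions apply from here on. Unless something else is named, an energy here is an electronic energy at B3LYP-D3(BJ)/def2-SVP in the gas phase, and a barrier is counted from the minimum at the reactant end of the path. Further, by bond order is meant the Wiberg bond order in the IAO basis.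

Take the two bonds that must break, C7-C2 and C4-O3: how long are they, and what bond order do they keep? 24% into the stretch of the path in which the bonds change, the electronic energy at B3LYP-D3(BJ)/def2-SVP in the gas phase stands at 58.2 kcal/mol above the minimum at the reactant end of the path; C4-C2 is 2.41 Å long (bond order 0.05), C7-O3 is 2.38 Å long (0.04), C7-C2 is 2.24 Å long (0.50), C4-O3 is 1.54 Å long (0.87).

How high is the barrier that the four ring atoms have to pass? The calculation gives a barrier of 90.4 kcal/mol in electronic energy above the minimum at the reactant end of the path at B3LYP-D3(BJ)/def2-SVP in the gas phase. Beside it stands a barrier of 93.6 kcal/mol in electronic energy above the minimum at the reactant end of the path at ωB97M-V/def2-TZVP//B3LYP-D3(BJ)/def2-SVP in the gas phase.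

Where does the transition state lie? The transition state comes at 46% of the stretch of the path in which the bonds change. Judged by how far the bond changes have come at the transition state, 50% on average (under 40% early, over 60% late), the transition state is central; the per cent of the stretch says where it lies on the way, which is another measure.

Does C7-C2 outrun C4-O3 at the transition state? C7-C2 is further along than C4-O3 at the transition state. And C4-O3 against the new bond C4-C2 at that same saddle point? C4-O3 is further along than C4-C2 at the transition state.

Do the bonds change together or one after the other? Along the path C7-C2 changes before C7-O3, and along the path C7-O3 lags behind C4-O3. Along the path the bonds change in one stage.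

What of the two bonds at C7, one lost and one gained? C7-C2 is half changed at 26% of the stretch of the path in which the bonds change, and C7-O3 is half changed at 69% of that stretch.

Are C4-C2 and C7-O3, the two bonds that must form, really there at the furthest point of the stretch to be checked? 99% into the stretch of the path in which the bonds change, the electronic energy at B3LYP-D3(BJ)/def2-SVP in the gas phase stands at 18.0 kcal/mol above the minimum at the reactant end of the path; C4-C2 is 1.50 Å long (bond order 0.99), C7-O3 is 1.67 Å long (0.77), C7-C2 is 2.58 Å long (0.01), C4-O3 is 2.33 Å long (0.02). At 99% of that stretch the path is not yet at its end: the energy there lies 23.2 kcal/mol above the minimum at the product end of the path. The whole step comes out with a reaction energy of -5.2 kcal/mol in electronic energy between the minima at the two ends of the path at B3LYP-D3(BJ)/def2-SVP in the gas phase.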